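Which bonds have to be made and broken, and between which labelled atoms, in `CC[C:9]1=[CH:1][C@@H:3]2CC[C@H:2]1[C:4]2=[O:5]>>CC[C:9]1=[CH:2]CC[CH:3]=[CH:1]1.[C-:4]#[O+:5]`? The step drawn here, read from left to right, is a cheletropic loss of carbon monoxide from a cyclic ketone to a diene. The bonds that have to break are C3-C4 and C2-C4, and no bond forms between atoms that were apart. The reactant is a bridged bicyclic ketone with C3 and C2 as its bridgeheads, joined by three bridges. The carbonyl carbon C4 is the bridge of one atom; C1 and C9, double-bonded to each other, make up one bridge of two atoms; two methylene groups make up the other. C1, C2 and C3 each carry one hydrogen, C4 carries none, and C9 carries the ethyl group. C3-C1 rises to a double bond, C9-C2 rises to a double bond, and C1-C9 drops to a single bond. The diene runs C3, C1, C9, C2, which makes C9 with its ethyl group an inner carbon and C3 and C2 its ends. C4 leaves with O5 as carbon monoxide, drawn with a triple bond C4-O5, a formal minus charge on C4 and a formal plus charge on O5. A barrier is counted from the reactant at its lowest located minimum; no structure was relaxed in a solvent model: each such model acts on the gas-phase geometries as they are; all barriers rest on electronic energies from B3LYP-D3(BJ)/def2-SVP. The barrier of this step is 36.9 kcal/mol in a conductor-like polarizable continuum model of acetonitrile, 38.0 kcal/mol in the SMD (solvation model based on density) continuum model of acetonitrile; the shift with the change of model is +1.1 kcal/mol. Among the steps counted for the class, 453 in all, the shift of the barrier has +1.3 kcal/mol as its median and +1.0 kcal/mol to +2.1 kcal/mol as the span of eight in ten; this step is one of the counted; it lies within that span. Where a further step of this class comes in, the barrier in the conductor-like model of acetonitrile plus 1.3 kcal/mol serves as the estimate of the one in the SMD model of acetonitrile; the margin that goes with the estimate is 0.8 kcal/mol, the span's greatest distance from the median; the margin tells how well the one model's barrier can stand in for the other's, nothing on either model's accuracy; the margin of this class is larger than half of its median shift (0.8 kcal/mol against 1.3 kcal/mol): in eight of ten counted steps the barrier shifts the same way, by +1.0 kcal/mol at one end and +2.1 kcal/mol at the other. This step's barrier by the rule is 36.9 kcal/mol plus 1.3 kcal/mol, which is 38.2 kcal/mol; the calculation in the SMD model of acetonitrile gives 38.0 kcal/mol, and that leaves 0.2 kcal/mol, inside the margin; with nothing added the gap would be 1.1 kcal/mol.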